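Notes on this one, for later use. The forecaster could see the structures, the bonds that change, the level, the medium and what was asked, and it could see no number from the calculation. So start where it started, with `CN1[CH2:9][CH:5]=[C:3](C(F)F)[CH2:1]1`. This is a five-membered ring of one nitrogen and four carbons, with a methyl group on the nitrogen. C9 and C1 are the two ring carbons joined to that nitrogen, and each carries two hydrogens. Between them lie C5 and C3, drawn with a double bond, and C3 bears the difluoromethyl group. H9 leaves C9, H1 leaves C1, and H9-H1 forms, which gives `Cn1ccc(C(F)F)c1` and `[H][H]`.

As drawn, from left to right, this step is a loss of dihydrogen from a five-membered ring (a 1,4-elimination across the ring).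

The forecaster pictured one motion with no intermediate. It reasoned that the difluoromethyl group would pull electrons from the double bond and push the barrier up a little. The forecaster expected the nitrogen lone pair to activate the hydrogens next to it, and it thought this would partly offset that push. Two bonds to hydrogen would break while only one new bond between the hydrogens would form, and the forecaster judged that this balance inside a small ring would weigh on the barrier. The forecaster thought the barrier should sit near that of the analogous carbocyclic case. For the geometry, the forecaster reasoned that the hydrogens should move off nearly in synchrony. It pictured C1-H1 clearly stretched and H9-H1 already short at the saddle point. The forecaster expected a structure like neither end of the path, so it guessed a central transition state.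

Now the energy. Unless something else is named, an energy here is a free energy (harmonic, 1 atm) at ωB97M-V/def2-TZVP on geometries from B3LYP-D3(BJ)/def2-SVP in the gas phase, and a barrier is counted from the reactant at its lowest located minimum. The calculation arrives at a barrier in free energy (harmonic, 1 atm) above the reactant at its lowest located minimum at ωB97M-V/def2-TZVP//B3LYP-D3(BJ)/def2-SVP in the gas phase that comes to 44.2 kcal/mol. The blind forecast of 47.0 kcal/mol for the barrier in free energy (harmonic, 1 atm) above the reactant at its lowest located minimum at ωB97M-V/def2-TZVP//B3LYP-D3(BJ)/def2-SVP in the gas phase came out 2.8 kcal/mol too high. Across the whole step the computed balance is a reaction energy in free energy (harmonic, 1 atm) between the separate, relaxed molecules of the two sides at ωB97M-V/def2-TZVP//B3LYP-D3(BJ)/def2-SVP in the gas phase that comes to -9.5 kcal/mol.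

Next, the geometry, one bond at a time. The hydrogen H1 begins with a C1-H1 distance of 1.12 Å at the reactant end of the path. The optimised saddle structure has a C1-H1 distance of 1.49 Å at the transition state. The forecast of 1.45 Å for C1-H1 came out 0.04 Å too short, which counts as a hit. For the new bond the end point is an H9-H1 distance of 0.76 Å at the product end of the path, and the optimised saddle structure has an H9-H1 distance of 1.11 Å at the transition state. The forecast of 1.05 Å for H9-H1 came out 0.06 Å too short, which counts as a hit. On the other carbon, H9 begins with an H9-C9 distance of 1.12 Å at the reactant end of the path and then stands at an H9-C9 distance of 1.51 Å at the transition state. H9-C9 at the transition state, 1.51 Å, and C1-H1, 1.49 Å, are about the same.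

The charges are IAO charges and the bond orders are of Wiberg's kind, in the IAO basis, at B3LYP-D3(BJ)/def2-SVP. The computed saddle structure carries H9-C9 with a bond order of 0.47 at the transition state, C1-H1 with a bond order of 0.49 and H9-H1 with a bond order of 0.40. Around the ring it has C9-C5 with a bond order of 1.21, C3-C1 with a bond order of 1.18 and C5-C3 with a bond order of 1.62. The departing H9 has a charge of 0.10 e on H9 at the reactant end of the path and then a charge of -0.02 e on H9 at the transition state. Its partner H1 has a charge of 0.11 e on H1 at the reactant end of the path and then a charge of -0.01 e on H1 at the transition state.

The path has a single stage. Along the path H9-C9 and C1-H1 change together, and H9-C9 and C1-H1 are about equally far along at the transition state. H9-C9 stands at 48% of its change in bond order at the transition state. C1-H1 stands at 47% of its change in bond order. H9-H1 stands at 40% of its change in bond order. The three forming and breaking bonds have made 45% of their change in bond order on average. The blind forecast that the transition state would be central holds: the transition state is central.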